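On seeing `C1COC([C:1](=[CH2:7])/[CH:2]=[CH:6]\[CH:11]=[CH:5]/[CH3:9])O1>>C1COC(/[C:1]([CH3:7])=[CH:2]/[CH:6]=[CH:11]\[CH:5]=[CH2:9])O1` the forecaster thought of the two ends of the chain. It reasoned that the hydrogen would travel from one end of the conjugated chain to the other through a cyclic transition state. H9 sits on C9, the methyl carbon at one end. C7 is the methylene carbon at the other end, bonded to C1, which also bears the dioxolane ring. H9-C9 breaks and H9-C7 forms. The step drawn here, read from left to right, is a [1,7]-sigmatropic hydrogen shift.

What should this step cost, and what should its transition state look like? The forecaster assumed that the two internal double bonds would already have the geometry that lets the chain ends approach. It argued that the transfer should be reasonably easy because the hydrogen would be carried along a delocalized framework. It also reasoned that the step should still cost energy because a carbon-hydrogen bond would have to be partly broken while the chain twisted. The dioxolane group was thought to be a spectator with hardly any effect on the energy. The forecaster judged that reactant and product would be nearly balanced in energy. A transfer between two such carbons should then have a symmetric, central transition state. The hydrogen should stand about equally far from C7 and C9, with each distance stretched beyond a normal carbon-hydrogen bond.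

Is there one transition state to look at? The path runs in one stage, and the transition state shows a single imaginary frequency of 1459i cm-1.

Where does the hydrogen stand there? The bond that breaks begins with an H9-C9 distance of 1.11 Å at the reactant end of the path. The optimised structure then has an H9-C9 distance of 1.37 Å at the transition state, and the forecast of 1.40 Å for H9-C9 was 0.03 Å too long, which counts as a hit. The bond that forms ends with an H9-C7 distance of 1.11 Å at the product end of the path. Its computed counterpart is an H9-C7 distance of 1.37 Å at the transition state, and the forecast of 1.40 Å for H9-C7 was 0.03 Å too long, which counts as a hit. H9-C7 at the transition state, 1.37 Å, and H9-C9, 1.37 Å, are about the same.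

How far have the two bonds come? By bond order is meant the Wiberg bond order in the IAO basis, by charge the IAO charge, at B3LYP-D3(BJ)/def2-SVP. The transferring hydrogen has a bond order of 0.45 for H9-C7 at the transition state and a bond order of 0.46 for H9-C9. H9-C7 has made 48% of its change in bond order, and H9-C9 has made 51% of its change in bond order. On average the two forming and breaking bonds stand at 49% of their change in bond order. The blind forecast that the transition state would be central holds: the transition state is central. H9-C9 and H9-C7 are about equally far along at the transition state, with a synchronicity of 0.97 at the transition state. H9-C7 makes up 50% of the stretching of the two forming and breaking bonds in the imaginary mode, and H9-C9 makes up 50% of the stretching of the two forming and breaking bonds in the imaginary mode.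

What happens along the carbon chain? In the drawing, C1-C7, C6-C2 and C5-C11 drop to single bonds, and C2-C1, C11-C6 and C9-C5 rise to double bonds. The computed structure has a bond order of 1.35 for C1-C7 at the transition state, a bond order of 1.43 for C6-C2 and a bond order of 1.46 for C5-C11. Beside them stand a bond order of 1.42 for C2-C1, a bond order of 1.41 for C11-C6 and a bond order of 1.36 for C9-C5.

And the charge on the moving atom? The path starts with H9 with a charge of 0.14 e at the reactant end of the path and reaches H9 with a charge of 0.15 e at the transition state.

That leaves the energy. Energies are given in electronic energy at ωB97M-V/def2-TZVP//B3LYP-D3(BJ)/def2-SVP in the gas phase, unless something else is named, and a barrier is counted from the reactant at its lowest located minimum. Between the two sides stands a reaction energy in electronic energy between the separate, relaxed molecules of the two sides at ωB97M-V/def2-TZVP//B3LYP-D3(BJ)/def2-SVP in the gas phase that comes to -4.5 kcal/mol. The calculation gives a barrier in electronic energy above the reactant at its lowest located minimum at ωB97M-V/def2-TZVP//B3LYP-D3(BJ)/def2-SVP in the gas phase that comes to 25.5 kcal/mol. The blind forecast of 26.0 kcal/mol for the barrier in electronic energy above the reactant at its lowest located minimum at ωB97M-V/def2-TZVP//B3LYP-D3(BJ)/def2-SVP in the gas phase was 0.5 kcal/mol too high, which counts as a hit.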